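Which bonds have to be made and broken in `C[C@H:6]1[N:3]=[CH:1]O[O:8]1>>C/[CH:6]=[N:3]/[CH:1]1O[O:8]1`? C1-O8 forms and C6-O8 breaks. In this step, as in every member of its class, a carbon-oxygen bond forms, a carbon-oxygen bond breaks, a carbon-nitrogen single bond becomes a double bond and a carbon-nitrogen double bond becomes a single bond; the members are steps that start from one molecule, all from a public data set and recomputed here. For the class it counts which bonds change and which of them share an atom, nothing else in the molecule; no member has more than 9 non-hydrogen atoms.

What is the reactant? It is a five-membered ring, read round from C6: N3, C1, an unlabelled oxygen, O8, and back to C6. N3 and C1 share the ring's one double bond, and the two oxygens are joined to each other by a single bond. No atom carries a formal charge.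

What sits at the reacting atoms? C6 is a stereocentre and bears a methyl group and one hydrogen. C1 bears one hydrogen. N3 and O8 bear nothing beyond their ring neighbours.

Which atoms take part at the saddle point? C1, N3, C6 and O8 are the reacting atoms, and there they form a ring of four atoms.

What is new in the product? The two oxygens and C1 now make up a three-membered ring, and O8 has C1 as its carbon partner. C1 now bears both oxygens, N3 and its hydrogen. C1-N3 drops to a single bond, and N3 links the new ring to C6. C6-N3 rises to a double bond, and C6, with its methyl group and its hydrogen, is a stereocentre no more.

In this class one molecule passes through the saddle point; its barriers here are measured from the minimum at the reactant end of the path, at B3LYP-D3(BJ)/def2-SVP, on that level's own geometries and harmonic frequencies, the gas ideal at 1 atm, 298.15 K. A free energy of activation holds more than the electronic barrier: the changes in zero-point energy and thermal enthalpy, and the entropy change times minus the temperature. In free energy the barrier of this step reads 65.6 kcal/mol, in electronic energy 68.6 kcal/mol: they differ by the correction, -3.0 kcal/mol. -0.5 kcal/mol is the entropy term by itself: translation and nearly all rotation of the single molecule carry through to the saddle point unchanged. Over 66 counted steps of the class: a median correction of -1.5 kcal/mol, -2.9 kcal/mol to -0.5 kcal/mol for four in five; this step's correction lies under that range. Taking 1.5 kcal/mol off the electronic barrier of each of these steps gave the one in free energy to within 1.4 kcal/mol in at least four cases in five: the margin to keep. What the median correction gives here, 67.1 kcal/mol, misses the computed 65.6 kcal/mol by 1.5 kcal/mol: outside the margin.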